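`O=C(c1ccc([C:4]#[N+:5][S-:2])cc1)C(F)(F)F.N#C[C:8]#[C:7]C#N`

Two bonds have to be made, C4-C8 and S2-C7, and the step as drawn is `O=C(c1ccc([C:4]#[N+:5][S-:2])cc1)C(F)(F)F.N#C[C:8]#[C:7]C#N>>N#C[c:8]1[c:4](-c2ccc(C(=O)C(F)(F)F)cc2)[n:5][s:2][c:7]1C#N`. The step drawn here, read from left to right, is a 1,3-dipolar cycloaddition of a nitrile sulfide to an alkyne. Take the drawing atom by atom and trust nothing beyond what it shows. In the first partner, `O=C(c1ccc([C:4]#[N+:5][S-:2])cc1)C(F)(F)F`, C4 carries a benzene ring and is joined by a triple bond to N5. N5 bears a formal plus charge and is joined to S2, which bears a formal minus charge. The benzene ring carries, para to C4, a ketone carbonyl that bears a trifluoromethyl group. In the second partner, `N#C[C:8]#[C:7]C#N`, C8 and C7 are joined by a triple bond, and each of them carries one cyano group.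

The product, `N#C[c:7]1[s:2][n:5][c:4](-c2ccc(C(=O)C(F)(F)F)cc2)[c:8]1C#N`, holds a new five-membered ring. Going round it one meets S2, N5, C4, C8, C7 and then S2 again. C7 and C8 each keep one cyano group, and C4 keeps its benzene ring. C4-N5 and C8-C7 are triple bonds on the left of the drawing and ring bonds on the right. The formal plus on N5 and the formal minus on S2 appear nowhere in the product as drawn.

Heights and distances have to come from the calculation. Any number needs its terms stated: barriers are counted from the complex of the two partners; unless something else is named they are given in electronic energy, in the gas phase, at B3LYP-D3(BJ)/def2-SVP. For the bonds, bond orders are Wiberg bond orders in the IAO basis.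

How far apart do C4 and C8 stand near the start of the stretch, and how far S2 and C7? 3% into the stretch of the path in which the bonds change, the electronic energy at B3LYP-D3(BJ)/def2-SVP in the gas phase stands at 5.8 kcal/mol above the complex of the two partners; C4-C8 is 2.80 Å long (bond order 0.04), S2-C7 is 2.80 Å long (0.11). Where along this stretch is the top of the barrier? The transition state lies at 32% of the stretch of the path in which the bonds change. Judged by how far the bond changes have come, the transition state is early. And how high is that top? The climb comes out as a 10.2 kcal/mol barrier in electronic energy above the complex of the two partners at B3LYP-D3(BJ)/def2-SVP in the gas phase, beside a 9.3 kcal/mol barrier in electronic energy above the complex of the two partners at ωB97M-V/def2-TZVP//B3LYP-D3(BJ)/def2-SVP in the gas phase. Along the path the bonds change in one stage.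

Further along, what has become of C4-C8 and S2-C7? 74% into the stretch of the path in which the bonds change, the electronic energy at B3LYP-D3(BJ)/def2-SVP in the gas phase stands at 21.1 kcal/mol below the complex of the two partners; C4-C8 is 1.78 Å long (bond order 0.85), S2-C7 is 2.12 Å long (0.83). At 74% of that stretch the path is not yet at its end: the energy there lies 48.2 kcal/mol above the minimum at the product end of the path. The calculation finds a -69.3 kcal/mol reaction energy in electronic energy between the minima at the two ends of the path at B3LYP-D3(BJ)/def2-SVP in the gas phase. On the same geometries the more reliable ωB97M-V/def2-TZVP gives this step a reaction energy of -83.8 kcal/mol.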